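`C=[N:9][CH2:8][NH:6][CH:3]=C`

In the reactant, the methylene carbon C8 stands between two nitrogens: N6 is an amine nitrogen with one hydrogen and a vinyl group attached through C3, and N9 is an imine nitrogen with a double bond to a terminal methylene group. The reaction as drawn is `C=[N:9][CH2:8][NH:6][CH:3]=C>>[NH:6]=[CH2:8].C=[N:9][CH:3]=C`. The steps of one class all share one pattern of changing bonds between the same elements; in this step a carbon-nitrogen bond forms, two carbon-nitrogen bonds break and a carbon-nitrogen single bond becomes a double bond; the members are steps that start from one molecule, taken from a public data set and computed anew. The class takes in which changing bonds share an atom and leaves out all else in a structure; in size the members go up to 10 non-hydrogen atoms. The reactant is one open chain of six non-hydrogen atoms, and every atom is drawn uncharged. C3 bears one hydrogen and a double bond to a terminal methylene group, and C8 bears two hydrogens. At C3, N6-C3 breaks and C3-N9 forms, so the vinyl group ends on N9. At C8, C8-N9 breaks and C8-N6 rises to a double bond. At the saddle point the reacting atoms C3, N6, C8 and N9 form a ring of four atoms. One molecule gives two: `[CH2:8]=[NH:6]`, with the new double bond C8-N6, where N6 bears one hydrogen and C8 two, and `C=[CH:3][N:9]=C`, with the new bond C3-N9, where N9 bears the vinyl group beside its methylene. Measured from the minimum at the reactant end of the path, the two barriers share one level, B3LYP-D3(BJ)/def2-SVP in the gas phase, which also gave geometries and harmonic frequencies; in this class one molecule passes through the saddle point. No vibration is ever at rest; what all of them keep at absolute zero is the zero-point energy, and its change enters the barrier. For this step the calculation gives 70.9 kcal/mol in electronic energy and 69.2 kcal/mol with zero-point energy: its correction is -1.7 kcal/mol. 156 steps counted for the class: a median correction of -2.5 kcal/mol, four in five between -3.6 kcal/mol and -1.6 kcal/mol; this step's correction lies inside that range. With only the electronic barrier of a further step in hand: take off 2.5 kcal/mol, keep 1.1 kcal/mol as margin; at least four of five counted steps lay inside. On this step the rule predicts 68.4 kcal/mol, the calculation finds 69.2 kcal/mol, 0.8 kcal/mol away, inside the margin.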